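`CO[C:9](=[O:5])[CH-:2][N+:6]#[C:4]C(C)C>>CO[c:9]1[o:5][c:4](C(C)C)[n:6][cH:2]1`

`CO[C:9](=[O:5])[CH-:2][N+:6]#[C:4]c1ccc(F)cc1>>CO[c:9]1[o:5][c:4](-c2ccc(F)cc2)[n:6][cH:2]1`

Taken from left to right as drawn, each of the two reactions is a ring closure of a C-acyl nitrile ylide to an oxazole.

One group is swapped between the two: on C4, the isopropyl member carries an isopropyl group and the 4-fluorophenyl member a 4-fluorophenyl group. On both sides of each reaction, that group sits directly on C4, an atom whose bonds change. Left-hand side, both members: an open chain. C9 is the carbon of a methyl ester, with O5 as its carbonyl oxygen. C9 is joined to C2, which bears the formal negative charge. C2 is joined to N6, which bears the formal positive charge, and N6 is triple-bonded to C4. Right-hand side, both members: a neutral oxazole, a five-membered ring. Going round that ring: O5, C4, N6, C2, C9, and back to O5. The one new bond is C4-O5, and no pair of atoms bonded on the left-hand side comes apart. Reading the ring with its double bonds placed, C2-C9 rises to a double bond, C9-O5 drops to a single bond, and C4-N6 drops from a triple to a double bond.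

Only the level changes; the reaction energies stay electronic and in the gas phase; structures are not part of the comparison: reactants and products are those optimised at B3LYP-D3(BJ)/def2-SVP for both levels; both reaction energies are defined alike: the difference between the reactant and the product, each at its lowest located minimum, with the left-hand side subtracted; two reaction energies within 1.0 kcal/mol of each other are too close to call; otherwise the more negative one is named as the lower.

For the reaction energy at B3LYP/def2-SVP the calculation returns -21.3 kcal/mol for the isopropyl member and -23.2 kcal/mol for the 4-fluorophenyl member: a difference of 1.9 kcal/mol, and the 4-fluorophenyl member lies lower.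

At B3LYP-D3(BJ)/def2-SVP, -21.7 kcal/mol is computed as the reaction energy of the isopropyl member, -24.0 kcal/mol as that of the 4-fluorophenyl member, so that the 4-fluorophenyl member lies 2.3 kcal/mol lower.

Subtracting the isopropyl member's reaction energy from the 4-fluorophenyl member's gives the energy of a formal exchange: the 4-fluorophenyl member's reaction forwards, the isopropyl member's backwards.

Between B3LYP/def2-SVP and B3LYP-D3(BJ)/def2-SVP the shifts in reaction energy are -0.4 kcal/mol for the isopropyl member, -0.8 kcal/mol for the 4-fluorophenyl member; with its sign, the difference is -1.9 kcal/mol before and -2.3 kcal/mol after the change, 0.4 kcal/mol apart.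

For this class the count runs over 40 pairs, which draw on 41 reactions: signs aside, the median is 0.6 kcal/mol for a reaction energy's shift and 0.5 kcal/mol for a difference's change, and 0.7 kcal/mol bounds the change in eight pairs out of ten; a lower member is named at B3LYP/def2-SVP in 26 pairs; at B3LYP-D3(BJ)/def2-SVP that member stays lower in 25, gives way in none, and the call is too close in 1; the pairs counted for the class include this pair.

If a further pair from the class is to be judged, carry the difference at B3LYP/def2-SVP over unchanged; eight times out of ten the difference at B3LYP-D3(BJ)/def2-SVP lies within 0.7 kcal/mol of that; in 25 of the 26 ranked pairs the lower member stays the same; one reaction energy alone shifts by 0.6 kcal/mol in the median, more than the 0.5 kcal/mol of a difference but short of double; the accuracy of either level is not what these counts test.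

For this pair the rule is off by 0.4 kcal/mol, a miss within the 0.7 kcal/mol that covers eight pairs in ten; at B3LYP/def2-SVP as at B3LYP-D3(BJ)/def2-SVP, the lower reaction energy belongs to the 4-fluorophenyl member.

How often such an estimate holds was counted on some computed cases of the class; for further cases it may hold less often.

B3LYP-D3(BJ)/def2-SVP puts the reaction energies too high: on the same geometries ωB97M-V/def2-TZVP gives -29.4 kcal/mol for the isopropyl member and -30.7 kcal/mol for the 4-fluorophenyl member.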